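`Cc1ccc(/[CH:5]=[CH:7]/[CH2:9][B:3](C)C)cc1`

B3-C5 has to be made and B3-C9 has to be broken in `Cc1ccc(/[CH:5]=[CH:7]/[CH2:9][B:3](C)C)cc1>>Cc1ccc([C@H:5]([B:3](C)C)[CH:7]=[CH2:9])cc1`.

The step drawn here, read from left to right, is a 1,3-borotropic shift of an allylboron compound.

What is the reactant? It is a neutral organoborane built on a chain of three carbon atoms, C5, C7 and C9, with a benzene ring at one end of the chain and boron at the other. C5 and C7 are joined by a double bond, drawn with the E configuration. C9 is a methylene group, joined by single bonds to C7 and to B3.

What sits at the reacting atoms? C5 bears one hydrogen and the benzene ring, and that ring carries a methyl group para to C5. C7 bears one hydrogen and has no other substituent. C9 bears two hydrogens. B3 bears two methyl groups, and its third bond is the one that changes partner.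

Which bonds change? B3-C9 breaks and B3-C5 forms, so boron passes from one end of the chain to the other. C7 stays bonded to both C5 and C9. C7-C5 drops to a single bond, and C9-C7 rises to a double bond. None of the bonds to hydrogen, to the methyl groups or within the benzene ring changes.

What is new in the product? In `[CH2:9]=[CH:7][C@@H:5]([B:3](C)C)c1ccc(C)cc1`, boron stands on C5, and a double bond joins C7 to C9, now a terminal methylene group. C5 bears four different substituents, hydrogen, the benzene ring, B3 and C7, and is a stereocentre, drawn as one enantiomer.

Geometries from B3LYP-D3(BJ)/def2-SVP; on them electronic energies in the gas phase, barriers from the reactant at its lowest located minimum.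

-2.3 kcal/mol: by so much this step's barrier moves from B3LYP/def2-SVP, 18.7 kcal/mol, to B3LYP-D3(BJ)/def2-SVP, 16.4 kcal/mol.

The 49 steps of its class computed alike show -2.5 kcal/mol in the median for that change, eight of ten between -3.0 kcal/mol and -1.6 kcal/mol: this step lies inside that span.

Add the class's median to a barrier at B3LYP/def2-SVP: in eight of ten or more of these steps the sum lay within 0.9 kcal/mol of the barrier at B3LYP-D3(BJ)/def2-SVP; on a next step of the class allow for as much.

On this step itself 18.7 kcal/mol with the median added gives 16.2 kcal/mol, 0.2 kcal/mol from the 16.4 kcal/mol at B3LYP-D3(BJ)/def2-SVP: within that allowance; without the median added the miss is 2.3 kcal/mol; this step is one of the 49 steps counted.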